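Two molecules, two ways to join them. I start from `C[N-:7][N+:5]#[C:3]c1ccc(F)cc1` and `C[C:9]#[C:8]CO`. In the molecule with the fluorine, a methyl group sits on N7 and the fluorophenyl ring sits on C3, with N5 between them. N5 carries a formal plus charge and N7 a formal minus charge. The other molecule has a triple bond between C8 and C9. C9 bears a methyl group, and C8 bears the hydroxymethyl group.

The ends of the chain are C3 and N7. The ends of the triple bond are C8 and C9. I can pair them in two ways.

Path 2 is `C[N-:7][N+:5]#[C:3]c1ccc(F)cc1.C[C:9]#[C:8]CO>>C[n:7]1[n:5][c:3](-c2ccc(F)cc2)[c:8](CO)[c:9]1C`. Here C3-C8 forms and N7-C9 forms. The product is `Cc1c(CO)c(-c2ccc(F)cc2)nn1C`.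

Path 1 is `C[N-:7][N+:5]#[C:3]c1ccc(F)cc1.C[C:9]#[C:8]CO>>C[n:7]1[n:5][c:3](-c2ccc(F)cc2)[c:9](C)[c:8]1CO`. Here C3-C9 forms and N7-C8 forms. The product is `Cc1c(-c2ccc(F)cc2)nn(C)c1CO`.

Each product has a ring of five atoms, and neither path has a bond drawn as breaking. The difference lies in the placing of the two groups. On path 2, C8 with its hydroxymethyl group ends up bonded to C3. On path 1, C8 ends up bonded to N7.

That leaves me with open questions. Where do the new bonds stand at each transition state? What barrier does each path have? Which path has the lower one?

I take path 2 now. The reacting atoms form a ring of five atoms at its transition state. The optimised structure has lengths of 2.37 Å for C3-C8 and 2.39 Å for N7-C9 at the transition state of path 2.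

I need one yardstick for these bonds: bond orders are Wiberg bond orders in the IAO basis, at B3LYP-D3(BJ)/def2-SVP. How far have they come? The two forming bonds have made 16% of their change in bond order on average at the transition state of path 2.

Now path 1, with the same two questions. Its optimised structure has lengths of 2.31 Å for C3-C9 and 2.44 Å for N7-C8 at the transition state of path 1. The two forming bonds have made 17% of their change in bond order on average.

Next I turn to the energies. Unless something else is named, barriers are counted from the separated molecules and given in electronic energy, in the gas phase, at ωB97M-V/def2-TZVP//B3LYP-D3(BJ)/def2-SVP. Both paths share one zero, the two separated molecules. From path 2 to path 1 the barrier in electronic energy above the separated molecules at ωB97M-V/def2-TZVP//B3LYP-D3(BJ)/def2-SVP in the gas phase goes down by 2.3 kcal/mol, from 7.5 kcal/mol to 5.2 kcal/mol. That settles the third question: path 1 is favoured over path 2, of the paths computed.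

What about the two products, each with its own placing of the groups? The reaction energy in electronic energy between the separate, relaxed molecules of the two sides at ωB97M-V/def2-TZVP//B3LYP-D3(BJ)/def2-SVP in the gas phase on path 2, -114.1 kcal/mol, is lower than that on path 1, -112.4 kcal/mol.

I go back to the transition states and set them side by side, one question at a time. Do they differ in how far the new bonds have come? The mean share of their change in bond order that the two forming bonds have made at the transition state of path 2, 16%, and that at the transition state of path 1, 17%, are about the same. Where do they stand on the path as a whole? The transition state is early in both paths.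

Is one new bond out in front on either path? At the transition state of path 2, C3-C8 and N7-C9 are about equally far along. At the transition state of path 1, C3-C9 and N7-C8 are about equally far along. I put a number on that balance as well: the synchronicity at the transition state of path 2, 0.97, is larger than that at the transition state of path 1, 0.91.

One check remains. I want the two barriers once more, at the level used for the geometries. The barrier in electronic energy above the separated molecules at B3LYP-D3(BJ)/def2-SVP in the gas phase on path 2, 4.1 kcal/mol, is higher than that on path 1, -0.2 kcal/mol.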